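`C=C(N)[C:1]12O[N:3]1[C:2](O)=[CH:5]2`

The ring to look at has three atoms: C1, N3 and the oxygen that bridges them. In the starting material `C=C(N)[C:1]12O[N:3]1[C:2](O)=[CH:5]2` this small ring shares its C1-N3 edge with a second ring of four atoms, made of C1, C5, C2 and N3. C1 also carries the aminovinyl side chain, and C2 carries a hydroxyl group. The product `C=C(N)[c:1]1o[n:3][c:2](O)[cH:5]1` is a single ring of five atoms, in which the oxygen still joins C1 and N3 and the carbon chain C1, C5, C2 still runs round the other side.

Reading the two drawings against each other, C1-N3 breaks, and that is the only bond that is cut. The oxygen keeps both of its neighbours. The double bond drawn between C2 and C5 in the starting material is drawn as part of the five-ring in the product, and the side chain and the hydroxyl group are carried along as they are.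

That leaves three things to ask. How high is the climb? Where on the way does the top lie? And how far has the shared edge opened at each place along the way?

Two conventions come in here. For the bonds, the bond orders are of Wiberg's kind, in the IAO basis. For the energies, barriers are counted from the minimum at the reactant end of the path; unless something else is named they are given in electronic energy, in the gas phase, at B3LYP-D3(BJ)/def2-SVP.

Now walk from the bicyclic end toward the five-ring, with an eye on the distance between C1 and N3 and on what the energy is at that place. 49% into the stretch of the path in which the bonds change, the electronic energy at B3LYP-D3(BJ)/def2-SVP in the gas phase stands at 12.9 kcal/mol above the minimum at the reactant end of the path; C1-N3 is 1.74 Å long (bond order 0.63).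

Where is the top of the hill? According to the calculation, the transition state lies at 75% of the stretch of the path in which the bonds change. Its height is what a chemist wants next: the calculation gives a barrier in electronic energy above the minimum at the reactant end of the path at B3LYP-D3(BJ)/def2-SVP in the gas phase that comes to 15.6 kcal/mol. A second method on the same geometries gives a barrier in electronic energy above the minimum at the reactant end of the path at ωB97M-V/def2-TZVP//B3LYP-D3(BJ)/def2-SVP in the gas phase that comes to 18.2 kcal/mol.

Does the change come in one go or in parts? The calculation says that along the path the bonds change in one stage. As for the place where the shared edge is midway through its change, C1-N3 reaches half of its change at 64% of the stretch of the path in which the bonds change.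

What remains is the far side of the top, close to the end of the stretch. The thing to look at there is again the gap between C1 and N3, and what is left of the bond across it. 95% into the stretch of the path in which the bonds change, the electronic energy at B3LYP-D3(BJ)/def2-SVP in the gas phase stands at 13.2 kcal/mol above the minimum at the reactant end of the path; C1-N3 is 1.94 Å long (bond order 0.21).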